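Let us write the step on the board: `C[c:8]1o[c:3](C)[cH:6][cH:4]1.Fc1cccc([CH:7]=[O:1])c1>>C[C@:8]12O[C@:3](C)([CH:6]=[CH:4]1)[O:1][C@@H:7]2c1cccc(F)c1`.

Two new bonds have to be made: C8-C7 joins the ring carbon C8 to the aldehyde carbon, and C3-O1 joins the ring carbon C3 to the aldehyde oxygen. No pair of bonded atoms comes apart in the drawing. C7-O1 drops to a single bond, C8-C4 and C6-C3 each drop to a single bond, and C4-C6 rises to a double bond. Both C8 and C3 carry a methyl group and stay bonded to the ring oxygen, and C7 keeps its fluorinated benzene ring. As drawn, from left to right, this step is a hetero-Diels-Alder reaction of a diene with a heterodienophile.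

We take the saddle point and the minima on both sides as optimised at B3LYP-D3(BJ)/def2-SVP. At the saddle point the reacting atoms form a ring of six atoms, and the shape is endo. Every other level on our board is a single point on those same structures. What does each of those levels do to the barrier? How high does the barrier then stand at each one? And what becomes of the reaction energy? What follows is electronic energy at B3LYP-D3(BJ)/def2-SVP in the gas phase, with each barrier counted from the separated molecules, wherever nothing else is named.

We begin with a change of basis set alone: from B3LYP-D3(BJ)/def2-SVP to B3LYP-D3(BJ)/def2-TZVP//B3LYP-D3(BJ)/def2-SVP the barrier, counted from the separated molecules, rises by 3.7 kcal/mol; both barriers are in electronic energy in the gas phase. Now we take the next level on the board: from B3LYP-D3(BJ)/def2-SVP to M06-2X/def2-TZVP//B3LYP-D3(BJ)/def2-SVP the barrier, counted from the separated molecules, rises by 2.0 kcal/mol; both barriers are in electronic energy in the gas phase. The level after it gives us this: from B3LYP-D3(BJ)/def2-SVP to ωB97M-V/def2-TZVP//B3LYP-D3(BJ)/def2-SVP the barrier, counted from the separated molecules, moves by 0.1 kcal/mol: the two values count as about the same; both barriers are in electronic energy in the gas phase. Two levels remain, and they share one functional across two basis sets. With the first basis set, from B3LYP-D3(BJ)/def2-SVP to ωB97X-D/6-311+G(d,p)//B3LYP-D3(BJ)/def2-SVP the barrier, counted from the separated molecules, rises by 1.5 kcal/mol; both barriers are in electronic energy in the gas phase. With the second, from B3LYP-D3(BJ)/def2-SVP to ωB97X-D/def2-TZVP//B3LYP-D3(BJ)/def2-SVP the barrier, counted from the separated molecules, rises by 3.6 kcal/mol; both barriers are in electronic energy in the gas phase.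

Now the barriers themselves, in the same order, with the geometry's own level at the front. In the calculation, one set of structures, the saddle point and the minima on both sides as optimised at B3LYP-D3(BJ)/def2-SVP, gives a barrier in electronic energy above the separated molecules in the gas phase of 19.9 kcal/mol at B3LYP-D3(BJ)/def2-SVP, 23.6 kcal/mol at B3LYP-D3(BJ)/def2-TZVP, 21.9 kcal/mol at M06-2X/def2-TZVP, 20.0 kcal/mol at ωB97M-V/def2-TZVP, 21.4 kcal/mol at ωB97X-D/6-311+G(d,p) and 23.5 kcal/mol at ωB97X-D/def2-TZVP.

Reaction energies now, again in the same order. We start from a 5.9 kcal/mol reaction energy in electronic energy between the separate, relaxed molecules of the two sides at B3LYP-D3(BJ)/def2-SVP in the gas phase. Beside it we write a 10.2 kcal/mol reaction energy in electronic energy between the separate, relaxed molecules of the two sides at B3LYP-D3(BJ)/def2-TZVP//B3LYP-D3(BJ)/def2-SVP in the gas phase. Then comes a 2.5 kcal/mol reaction energy in electronic energy between the separate, relaxed molecules of the two sides at M06-2X/def2-TZVP//B3LYP-D3(BJ)/def2-SVP in the gas phase. Next on the board we have a -0.3 kcal/mol reaction energy in electronic energy between the separate, relaxed molecules of the two sides at ωB97M-V/def2-TZVP//B3LYP-D3(BJ)/def2-SVP in the gas phase. After that we write a 2.5 kcal/mol reaction energy in electronic energy between the separate, relaxed molecules of the two sides at ωB97X-D/6-311+G(d,p)//B3LYP-D3(BJ)/def2-SVP in the gas phase. We close with a 4.5 kcal/mol reaction energy in electronic energy between the separate, relaxed molecules of the two sides at ωB97X-D/def2-TZVP//B3LYP-D3(BJ)/def2-SVP in the gas phase.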